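`CC(C)(C)O/[C:2]([CH:11]=[CH2:7])=[CH:4]/[CH:10]=[CH:9]\[CH3:6]>>CC(C)(C)O[C:2](=[CH:11]/[CH3:7])/[CH:4]=[CH:10]\[CH:9]=[CH2:6]`

`FC(F)(F)c1cccc(/[C:2]([CH:11]=[CH2:7])=[CH:4]/[CH:10]=[CH:9]\[CH3:6])c1>>FC(F)(F)c1cccc([C:2](=[CH:11]/[CH3:7])/[CH:4]=[CH:10]\[CH:9]=[CH2:6])c1`

Read from left to right, both reactions drawn here are of one class: each is a [1,7]-sigmatropic hydrogen shift.

What stays the same in both reactions is an open chain of seven carbons, running C7, C11, C2, C4, C10, C9, C6, with three conjugated double bonds: C11-C7, C4-C2 and C9-C10. C7 is the methylene end of this chain and C6 is its methyl end. In the tert-butoxy member and the 3-(trifluoromethyl)phenyl member alike, hydrogen H6 passes from C6 to C7, the other end of the chain: the H6-C7 bond forms and the H6-C6 bond breaks. In the same step, C11-C7, C4-C2 and C9-C10 each drop to a single bond, and C6-C9, C10-C4 and C2-C11 each rise to a double bond. The one group that is changed sits on C2. In the tert-butoxy member, the tert-butoxy group is attached to C2 through its oxygen. In the 3-(trifluoromethyl)phenyl member, C2 carries a benzene ring through a ring carbon, and the trifluoromethyl group stands at the meta position of that ring. C2 is an interior atom of the chain and is neither the carbon that receives H6 nor the carbon that gives it up: C11 lies between C2 and C7, and C4, C10 and C9 lie between C2 and C6. Each product is an open-chain isomer of its reactant, with a methyl group at C7 and a methylene group at C6.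

A gap is called only where it is larger than 1.0 kcal/mol; the level B3LYP-D3(BJ)/def2-SVP and the gas phase apply to every barrier here; one set of geometries, from B3LYP-D3(BJ)/def2-SVP, serves both kinds of energy, and the harmonic frequencies come from there too; either member's barrier starts from the reactant at its lowest located minimum; 298.15 K and 1 atm, ideal gas, are the conditions of the free energies.

For the tert-butoxy member the barrier in electronic energy is 22.9 kcal/mol, for the 3-(trifluoromethyl)phenyl member it is 21.8 kcal/mol; the gap is 1.1 kcal/mol, and the lower barrier is the 3-(trifluoromethyl)phenyl member's.

The barriers in free energy are 22.2 kcal/mol for the tert-butoxy member and 20.8 kcal/mol for the 3-(trifluoromethyl)phenyl member; the gap is 1.4 kcal/mol, and the lower barrier is the 3-(trifluoromethyl)phenyl member's.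

The barriers move by -0.7 kcal/mol for the tert-butoxy member and by -1.0 kcal/mol for the 3-(trifluoromethyl)phenyl member between electronic energy and free energy; with its sign, as the 3-(trifluoromethyl)phenyl member's barrier less the tert-butoxy member's, the gap reads -1.1 kcal/mol and then -1.4 kcal/mol: a move of 0.3 kcal/mol.

Across 164 counted pairs of 66 reactions in this class, 0.7 kcal/mol is the median size of a barrier's move and 0.3 kcal/mol that of a gap's; eight of ten gaps move by 0.7 kcal/mol or less; 102 of the pairs have a gap that is called in electronic energy: in free energy the order is kept in 79 of these, turned round in none and too close to call in 23; the count takes in this pair too.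

If a further pair of this class is in question, the gap in free energy is usually found within 0.7 kcal/mol of the gap in electronic energy; the barriers themselves move at least twice as far: 0.7 kcal/mol in the median against 0.3 kcal/mol; these numbers leave aside how near the harmonic treatment comes to the truth.

The gap of this pair moves by 0.3 kcal/mol, which lies within the 0.7 kcal/mol that covers eight cases of ten; the order of the two holds, with the 3-(trifluoromethyl)phenyl member the lower in electronic energy as in free energy.

How often such an estimate holds was counted on some computed cases of the class; for further cases it may hold less often.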